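Start from the drawing: `O=C[C:7]([CH:6]=[CH2:3])=[CH2:4].C/[N:5]=[CH:8]/c1ccncc1>>C[N:5]1[CH2:3][CH:6]=[C:7](C=O)[CH2:4][C@H:8]1c1ccncc1`. The diene `[CH2:3]=[CH:6][C:7](=[CH2:4])C=O` carries a formyl group on C7, with C3 and C4 as its two ends. The partner `C/[N:5]=[CH:8]/c1ccncc1` has a methyl group on N5 and a 4-pyridyl ring on C8. Two bonds form, C4-C8 and C3-N5, and a six-membered ring closes. Along the way C8-N5, C4-C7 and C6-C3 each drop to a single bond, and C7-C6 rises to a double bond.

The second member has a 1,3-dioxolan-2-yl group on C8 in place of the ring: `C/[N:5]=[CH:8]/C1OCCO1`. Nothing else differs. The swapped group sits directly on C8, an atom that gains a bond, and one bond away from N5.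

What does the swap do to the barrier? The forecaster pictured positive character building up on C8 at the transition state. It expected the saturated 1,3-dioxolan-2-yl group to do nothing to delocalize that charge. It reasoned that conjugation would spread the charge over the 4-pyridyl ring. The forecaster concluded that the 4-pyridyl member would have the lower barrier. The forecaster guessed a figure for the gap as well.

The setting, unless another is named: electronic energy, ωB97M-V/def2-TZVP//B3LYP-D3(BJ)/def2-SVP, the gas phase, with a barrier measured from the separated molecules. On the direction of the effect: the blind forecast that the 4-pyridyl member would have the lower barrier does not hold: the barrier in electronic energy above the separated molecules at ωB97M-V/def2-TZVP//B3LYP-D3(BJ)/def2-SVP in the gas phase for the 1,3-dioxolan-2-yl member, 18.9 kcal/mol, is lower than that for the 4-pyridyl member, 20.1 kcal/mol. The blind forecast of 2.5 kcal/mol for the gap by which the 4-pyridyl member would lie below the other, both barriers taken in electronic energy above the separated molecules at ωB97M-V/def2-TZVP//B3LYP-D3(BJ)/def2-SVP in the gas phase, came out 3.7 kcal/mol too large. Between the two members, the barrier in electronic energy above the separated molecules at ωB97M-V/def2-TZVP//B3LYP-D3(BJ)/def2-SVP in the gas phase of the 4-pyridyl member lies 1.2 kcal/mol above that of the 1,3-dioxolan-2-yl member.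

Now the transition states, where the reacting atoms form a ring of six atoms, exo in both members. Start with C4-C8, the forming bond at the changed atom. C4-C8 at the transition state of the 1,3-dioxolan-2-yl member, 2.26 Å, is shorter than that bond at the transition state of the 4-pyridyl member, 2.57 Å. Then the other new bond. C3-N5 at the transition state of the 1,3-dioxolan-2-yl member, 2.11 Å, is longer than that bond at the transition state of the 4-pyridyl member, 1.89 Å.

For progress along each bond, the bond orders are of Wiberg's kind, in the IAO basis, at B3LYP-D3(BJ)/def2-SVP. At the transition state of the 4-pyridyl member, C3-N5 is further along than C4-C8, and C3-N5 and C4-C8 are about equally far along at the transition state of the 1,3-dioxolan-2-yl member. How evenly do the two bonds change? The synchronicity at the transition state of the 4-pyridyl member, 0.61, is smaller than that at the transition state of the 1,3-dioxolan-2-yl member, 0.95. How far have they come? The mean share of their change in bond order that the two forming bonds have made at the transition state of the 1,3-dioxolan-2-yl member, 35%, and that at the transition state of the 4-pyridyl member, 36%, are about the same. As for the place on the path, the transition state is early in both members.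

At the product end of the step, the reaction energy in electronic energy between the separate, relaxed molecules of the two sides at ωB97M-V/def2-TZVP//B3LYP-D3(BJ)/def2-SVP in the gas phase for the 4-pyridyl member, -37.1 kcal/mol, is higher than that for the 1,3-dioxolan-2-yl member, -39.9 kcal/mol.

Does the C3-N5 distance go along with the barrier in this pair?

In this pair the lower barrier in electronic energy above the separated molecules at ωB97M-V/def2-TZVP//B3LYP-D3(BJ)/def2-SVP in the gas phase goes with the longer C3-N5 distance at the transition state.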